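At the reactant end of the path there are two partners with no bond between them. The whole change, with the reacting atoms numbered, is `C/[N+:4]([CH2-:6])=[CH:2]\[C:1](C)=O.C[C:8](CC#N)=[CH2:3]>>C[N:4]1[CH2:6][C@@:8](C)(CC#N)[CH2:3][C@H:2]1[C:1](C)=O`.

As drawn, from left to right, this step is a 1,3-dipolar cycloaddition of an azomethine ylide to an alkene.

The azomethine ylide `C/[N+:4]([CH2-:6])=[CH:2]\[C:1](C)=O` has N4 in the middle, with the formal positive charge, a methyl group and a double bond to C2. C6 is bonded to N4 as a methylene end and carries the formal negative charge. C2 has one hydrogen and is joined to C1, a ketone carbon with its own methyl group. The alkene `C[C:8](CC#N)=[CH2:3]` has a methylene end at C3, double-bonded to C8, and C8 carries a methyl group and a short arm that ends in the cyano group.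

Two bonds form, C2-C3 and C6-C8. C3-C8 and C2-N4 each drop to a single bond. So C3 comes to stand between C2 and C8, and C6 between N4 and C8. The product, `C[C:1](=O)[C@@H:2]1[CH2:3][C@:8](C)(CC#N)[CH2:6][N:4]1C`, holds a five-membered ring with one nitrogen in it. The formal charges are gone there, N4 keeps its methyl group, and both C2 and C8 are stereocentres as drawn. The cyano group and the ketone carbonyl at C1 look the same on both sides of the arrow.

For the numbers along the path, energies are given in electronic energy at B3LYP-D3(BJ)/def2-SVP in the gas phase and a barrier is counted from the complex of the two partners, unless something else is named. The bond orders are of Wiberg's kind, in the IAO basis.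

The atoms to watch are C2 with C3 and C6 with C8. Once 4% of the stretch of the path in which the bonds change lies behind, the electronic energy at B3LYP-D3(BJ)/def2-SVP in the gas phase has come to 3.5 kcal/mol above the complex of the two partners; C2-C3 measures 2.78 Å (bond order 0.06), C6-C8 measures 2.82 Å (0.06).

Where does the transition state lie? 43% of the stretch of the path in which the bonds change lies before the transition state. How far have the two forming bonds changed there? At the transition state the two forming bonds stand, on average, at 31% of their change in bond order; under 40% counts as early and over 60% as late, so it is early; the per cent of the stretch measures something else, the place on the way. How high does it stand? The calculation gives a barrier of 9.1 kcal/mol above the complex of the two partners, in electronic energy at B3LYP-D3(BJ)/def2-SVP in the gas phase. A second evaluation gives a barrier of 11.2 kcal/mol above the complex of the two partners, in electronic energy at ωB97M-V/def2-TZVP//B3LYP-D3(BJ)/def2-SVP in the gas phase.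

The transition state is exo, with methyl as the reference group, and s-cis at the carbonyl group on C2. The path runs in one stage.

The atoms to watch on the way down remain C2 with C3 and C6 with C8. Once 77% of the stretch of the path in which the bonds change lies behind, the electronic energy at B3LYP-D3(BJ)/def2-SVP in the gas phase has come to 8.2 kcal/mol below the complex of the two partners; C2-C3 measures 2.03 Å (bond order 0.71), C6-C8 measures 1.81 Å (0.81). From the point at 77% of that stretch the energy has 31.1 kcal/mol yet to fall to the minimum at the product end of the path. The step has a reaction energy that comes to -39.3 kcal/mol between the minima at the two ends of the path, in electronic energy at B3LYP-D3(BJ)/def2-SVP in the gas phase. For steps of this kind the more reliable ωB97M-V/def2-TZVP puts the reaction energy about 9 kcal/mol lower than B3LYP-D3(BJ)/def2-SVP does, which would make it about -48 kcal/mol for this step.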